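`[CH2:9]=[N+:7]=[N-:8].c1coc([C:6]#[CH:2])n1`

Question: what does a methoxycarbonyl group in place of a hydrogen on C9 do to the barrier and the transition state of the ring closure between a diazo compound and an alkyne that bears an oxazole ring?

The hydrogen member is drawn as `[CH2:9]=[N+:7]=[N-:8].c1coc([C:6]#[CH:2])n1>>c1coc([C:6]2=[CH:2][CH2:9][N:7]=[N:8]2)n1`, and the methoxycarbonyl member as `COC(=O)[CH:9]=[N+:7]=[N-:8].c1coc([C:6]#[CH:2])n1>>COC(=O)[C@H:9]1[N:7]=[N:8][C:6](c2ncco2)=[CH:2]1`. C9 is the carbon end of the diazo unit, N7 its central atom and N8 its terminal atom. C2 is the alkyne carbon that carries hydrogen, and C6 is the alkyne carbon that carries the oxazole ring. Both members have this ring on C6. Two bonds form, C9-C2 and N8-C6, a ring of five atoms closes, C2-C6 drops from a triple to a double bond, and C9-N7 drops to a single bond. The hydrogen member has two hydrogens on C9; the methoxycarbonyl member has one hydrogen and the ester group there. The change thus sits directly on an atom that gains a bond, and N8 stands two bonds away from that atom.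

How high is the barrier in each member? At the transition state, does the group on C9 touch the bond at its own carbon, the bond at the other end of the diazo unit, or both? How evenly do the two bonds form, and where does the step end?

Energies come next, and unless the sentence names something else, read every energy as electronic energy at ωB97M-V/def2-TZVP on geometries from B3LYP-D3(BJ)/def2-SVP in the gas phase and every barrier as measured from the separated molecules. In the calculation, from the hydrogen member to the methoxycarbonyl member the barrier in electronic energy above the separated molecules at ωB97M-V/def2-TZVP//B3LYP-D3(BJ)/def2-SVP in the gas phase goes up by 3.1 kcal/mol, from 14.3 kcal/mol to 17.4 kcal/mol.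

Now the transition states, and how far each bond has come there; by bond order is meant the Wiberg bond order in the IAO basis, at B3LYP-D3(BJ)/def2-SVP. The group stands on C9. The bond to look at next is C9-C2, along with the mean of the two forming bonds. At this point the two members are about the same in the mean share of their change in bond order that the two forming bonds have made and the share of its change in bond order that C9-C2 has made, all at the transition state. Within the hydrogen member, C9-C2 is further along than N8-C6 at the transition state of the hydrogen member.

What of N8-C6, at the other end of the diazo unit? The share of its change in bond order that N8-C6 has made at the transition state of the methoxycarbonyl member, 22%, is larger than that at the transition state of the hydrogen member, 16%.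

How evenly the two bonds change is the next question. The synchronicity at the transition state of the methoxycarbonyl member, 0.78, is larger than that at the transition state of the hydrogen member, 0.66. Placed on the path, the transition state is early in both members.

Where does the step end? The reaction energy in electronic energy between the separate, relaxed molecules of the two sides at ωB97M-V/def2-TZVP//B3LYP-D3(BJ)/def2-SVP in the gas phase for the methoxycarbonyl member, -50.2 kcal/mol, is higher than that for the hydrogen member, -59.9 kcal/mol.

Last comes the pair of barriers at the level of the geometries, where the barrier in electronic energy above the separated molecules at B3LYP-D3(BJ)/def2-SVP in the gas phase for the methoxycarbonyl member, 13.9 kcal/mol, is higher than that for the hydrogen member, 10.7 kcal/mol.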